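What would a forecaster think on seeing `c1(C(CCCCOc2ccc(cc2)C(O)=O)=O)[cH:6][c:1](C)[cH:2]s1.[CH3:4]>>[C:1]1(C)[C@H:2](SC(=[CH:6]1)C(=O)CCCCOc1ccc(C(=O)O)cc1)[CH3:4]`? The forecaster reasoned that the methyl radical would attack the unsubstituted carbon C2 next to sulfur. As drawn, the step is an attack of a small carbon radical on a carbon of a five-membered aromatic ring.

What has to be known before a height can be named? The forecaster reasoned that C2 would become tetrahedral and that the unpaired electron would spread from C1 toward the ring carbon bearing the ketone. The forecaster assumed that a thiophene ring would give up less on addition than benzene. The forecaster argued that the acyl group should lower the barrier a little, since the methyl radical should benefit from an electron-poor ring. The forecaster judged the methyl group on C1 to have only a small effect. It thought the long chain too remote to matter.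

What of the height itself? The forecaster expected an electronic barrier lower than for addition to benzene. And what of the free energy? The forecaster reasoned that two separate species becoming one at the standard state should put the free energy barrier above the electronic one.

And the forming bond? The forecaster expected the step to give off energy and the transition state to be early, with C2-C4 long. It assumed that this ring should lie in the range of other methyl additions to rings or slightly beyond it.

What stands behind the numbers that must now answer these questions? The terms are these: counting starts at the separate molecules, in gas-phase free energy (Grimme's treatment of low modes, 298 K, 1 atm). The source of the energies and geometries is OrbMol v2 (a neural network potential).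

How high does the step stand? The computation shows a barrier of 16.1 kcal/mol. The blind guess of 14.5 kcal/mol for the barrier came out 1.6 kcal/mol too low. One starting conformer underlies the barrier.

How do the two sides compare in energy? This step has a reaction energy of -19.3 kcal/mol between the separate, relaxed molecules of both sides.

What happens to the ring around the attacked carbon? The optimised structures show C1-C2 measuring 1.37 Å at the start of the path, C1-C2 measuring 1.40 Å in the transition structure and C1-C2 measuring 1.50 Å at the product end of the path. On the other side of C1 stand C1-C6 measuring 1.42 Å at the reactant end of the path, C1-C6 measuring 1.40 Å in the transition state and C1-C6 measuring 1.35 Å at the path's product end.

What remains to be asked about is the new bond. The calculation yields C2-C4 measuring 1.53 Å at the end of the path and C2-C4 measuring 2.28 Å at the saddle. The guess of 2.32 Å for C2-C4 turned out 0.04 Å too long. The potential aims to copy ωB97M-V in def2-TZVPD. To agree with DFT on like steps, the energy of the separated reactants was raised by four tenths of a kcal/mol.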